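`Clc1ccc([C:3]#[N+:6][S-:5])cc1.c1coc([C:1]#[CH:9])c1>>Clc1ccc(-[c:3]2[n:6][s:5][c:1](-c3ccco3)[cH:9]2)cc1`

`COC(=O)C[C:3]#[N+:6][S-:5].c1coc([C:1]#[CH:9])c1>>COC(=O)C[c:3]1[n:6][s:5][c:1](-c2ccco2)[cH:9]1`

Taken from left to right as drawn, the one reaction is a 1,3-dipolar cycloaddition of a nitrile sulfide to an alkyne and so is the other.

The 4-chlorophenyl member and the (methoxycarbonyl)methyl member differ in one group, the group on C3. On the left-hand side of the 4-chlorophenyl member stand a nitrile sulfide, with the chain C3, N6, S5 and formal charges on N6 (positive) and S5 (negative), and a terminal alkyne, whose C1 carries a furan ring and whose C9 carries hydrogen. The (methoxycarbonyl)methyl member has this alkyne and its own nitrile sulfide. On the right-hand side of each member stands one uncharged molecule. It contains a new five-membered ring of three carbons, one nitrogen and one sulfur. In both members the right-hand side has two bonds that the left-hand side has not: C3-C9 forms and S5-C1 forms. No bond between labelled atoms is gone. C3-N6 and C9-C1, drawn triple on the left-hand side, are ring bonds on the right-hand side. The changed group stands directly on C3, an atom whose bonds change, on both sides of each reaction; on the right-hand side C3 is the ring atom bonded to N6 and C9. In the 4-chlorophenyl member a ring carbon is bonded to C3, and the chlorine stands further off, at the ring position opposite that carbon. In the (methoxycarbonyl)methyl member a methylene carbon is bonded to C3, and the ester group stands further off, on that methylene carbon.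

A reaction energy is, for both members, the difference between the separate, relaxed molecules of the two sides, left-hand side subtracted from right-hand side; two reaction energies within 1.0 kcal/mol of each other are too close to call; otherwise the more negative one is named as the lower; only the level changes; the reaction energies stay electronic and in the gas phase; the structures of reactants and products were optimised once, at B3LYP-D3(BJ)/def2-SVP, and both levels use them. For the reaction energy at B3LYP-D3(BJ)/def2-SVP the calculation returns -82.7 kcal/mol for the 4-chlorophenyl member and -85.9 kcal/mol for the (methoxycarbonyl)methyl member; the two differ by 3.2 kcal/mol, with the (methoxycarbonyl)methyl member the lower. The 4-chlorophenyl member's reaction energy at ωB97M-V/def2-TZVP amounts to -88.8 kcal/mol, the (methoxycarbonyl)methyl member's to -90.8 kcal/mol: a difference of 2.0 kcal/mol, and the (methoxycarbonyl)methyl member lies lower. Subtracting the 4-chlorophenyl member's reaction energy from the (methoxycarbonyl)methyl member's gives the energy of a formal exchange: the (methoxycarbonyl)methyl member's reaction forwards, the 4-chlorophenyl member's backwards. As the level changes, the 4-chlorophenyl member's reaction energy shifts by -6.1 kcal/mol, the (methoxycarbonyl)methyl member's by -4.9 kcal/mol; the difference reads -3.2 kcal/mol at B3LYP-D3(BJ)/def2-SVP and -2.0 kcal/mol at ωB97M-V/def2-TZVP and so changes by 1.2 kcal/mol. For this class the count runs over 363 pairs, which draw on 281 reactions: the median shift of a reaction energy is 6.6 kcal/mol in size, the median change of a difference 0.5 kcal/mol; eight in ten differences change by 1.1 kcal/mol or less; for the 186 pairs that can be ranked at B3LYP-D3(BJ)/def2-SVP, the ranking at ωB97M-V/def2-TZVP is the same in 164, reversed in 6 and too close to call in 16; this pair is part of that count. If a further pair from the class is to be judged, take the difference at ωB97M-V/def2-TZVP to be its value at B3LYP-D3(BJ)/def2-SVP: within 1.1 kcal/mol of that value eight times out of ten; of the 186 ranked pairs the ranking survives in 164; the 0.5 kcal/mol of a difference compares with 6.6 kcal/mol for a reaction energy on its own: at least double; the accuracy of either level is not what these counts test. Carried over unchanged, this pair's difference would be off by 1.2 kcal/mol, outside the 1.1 kcal/mol allowed; at B3LYP-D3(BJ)/def2-SVP as at ωB97M-V/def2-TZVP, the lower reaction energy belongs to the (methoxycarbonyl)methyl member.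

How often such an estimate holds was counted on some computed cases of the class; for further cases it may hold less often.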